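`O=[C:7]1[CH2:2][C:6](C(F)(F)F)=[CH:4][C@@H:9](c2ccccc2)[O:3]1`

Take C2-C7 and C9-O3, the two bonds that have to break in `O=[C:7]1[CH2:2][C:6](C(F)(F)F)=[CH:4][C@@H:9](c2ccccc2)[O:3]1>>O=[C:7]=[O:3].FC(F)(F)[C:6](=[CH2:2])/[CH:4]=[CH:9]/c1ccccc1`. The step drawn here, read from left to right, is a retro-hetero-Diels-Alder loss of carbon dioxide from a 3,6-dihydro-2-pyranone to a diene.

What is the reactant, then? You are looking at a cyclic ester, a six-membered ring of five carbons and one oxygen. C7 carries the carbonyl oxygen and is tied to the ring oxygen O3 and to the methylene carbon C2, which bears two hydrogens. Walk on round the ring from C2 and you reach C6, which bears the trifluoromethyl group and is double-bonded to C4. C4 carries one hydrogen and is joined to C9. C9 is the stereocentre: it bears a hydrogen and a phenyl group, and it closes the ring through O3.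

And what has to be made? No pair of atoms that stood apart in the reactant becomes bonded here, so every change runs between neighbours. C2-C6 rises to a double bond. C4-C9 rises to a double bond. O3-C7 rises to a double bond. C6-C4 drops to a single bond.

What do you have at the end? The ring is gone, and two molecules stand in its place. One is carbon dioxide, with C7 bearing O3 and the former carbonyl oxygen. The other is an open-chain diene with a methylene end at C2 and the trifluoromethyl group on C6. Its new C4-C9 double bond is drawn trans, with the phenyl group on C9, and C9 is a stereocentre no longer.

Geometries from B3LYP-D3(BJ)/def2-SVP; on them electronic energies in the gas phase, barriers from the reactant at its lowest located minimum. Between B3LYP-D3(BJ)/def2-SVP and B3LYP-D3(BJ)/def2-TZVP this step's barrier moves by -3.1 kcal/mol: from 33.2 kcal/mol to 30.1 kcal/mol. Among the 476 steps of its class computed alike the median move is -2.9 kcal/mol; between -3.5 kcal/mol and -2.3 kcal/mol lie eight of ten: this step lies inside that span. Add the class's median to a barrier at B3LYP-D3(BJ)/def2-SVP: in eight of ten or more of these steps the sum lay within 0.6 kcal/mol of the barrier at B3LYP-D3(BJ)/def2-TZVP; on a next step of the class allow for as much. This step's own sum, 30.3 kcal/mol, misses its barrier at B3LYP-D3(BJ)/def2-TZVP by 0.2 kcal/mol: within the allowance. This step's barrier is better taken from ωB97M-V/def2-TZVP, which on the same geometries gives 41.2 kcal/mol.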